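Notes to self on the loss of dihydrogen from `[CH3:7][C:3]1=[CH:8][CH2:9]OC1`. The bonds made and broken: H7-H9 forms, C7-H7 breaks, C9-H9 breaks. With labels the whole thing is `C1O[CH2:9][CH:8]=[C:3]1[CH3:7]>>C1O[CH:9]=[CH:8][C:3]1=[CH2:7].[H][H]`.

Reading the structures. The reactant `C1O[CH2:9][CH:8]=[C:3]1[CH3:7]` is a five-membered ring holding one oxygen. C9 is the ring methylene next to that oxygen and carries H9. C8 is the ring carbon next to C9 and is drawn with a double bond to C3. C3 bears the methyl group C7, and H7 is one of the methyl hydrogens. In the product `C1O[CH:9]=[CH:8][C:3]1=[CH2:7]` the double bonds have moved over: C7-C3 rises to a double bond, C3-C8 drops to a single bond, C8-C9 rises to a double bond. The other product is `[H][H]`, made of H7 and H9. So the two hydrogens leave from the two ends of the chain C7, C3, C8, C9, and at the transition state the reacting atoms form a ring of six atoms: H9, C9, C8, C3, C7, H7.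

Questions for the walk along the path. How many stages does the path have? Where in the bond-changing stretch does the transition state lie? How high is the barrier? Where do the two hydrogens stand relative to each other and to their carbons near the start of the stretch, and where near its end?

Conventions, so I can read this again later: the bond orders are of Wiberg's kind, in the IAO basis and the charges are IAO charges. For the energies, what follows is electronic energy at B3LYP-D3(BJ)/def2-SVP in the gas phase wherever nothing else is named, with each barrier counted from the minimum at the reactant end of the path.

On the number of stages, the path has a single stage.

Start at the reactant end and look at the gap between H7 and H9 and at the two carbon-hydrogen bonds. In the calculation, at 3% of the stretch of the path in which the bonds change the electronic energy at B3LYP-D3(BJ)/def2-SVP in the gas phase is 59.0 kcal/mol above the minimum at the reactant end of the path, with H7-H9 at 1.78 Å (bond order 0.03), C7-H7 at 1.14 Å (0.90), C9-H9 at 1.19 Å (0.85).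

Next thing to look for is the top of the profile. Computed along the path, the transition state comes at 39% of the stretch of the path in which the bonds change. As for its character, judged by how far the bond changes have come, the transition state is central. The atoms to check there are the same three pairs: at 39% of the stretch of the path in which the bonds change the electronic energy at B3LYP-D3(BJ)/def2-SVP in the gas phase is 85.4 kcal/mol above the minimum at the reactant end of the path, with H7-H9 at 1.13 Å (bond order 0.39), C7-H7 at 1.44 Å (0.52), C9-H9 at 1.58 Å (0.43).

For each of the three bonds I also want the place where its change reaches the midpoint. For the new bond, H7-H9 is half changed at 44% of the stretch of the path in which the bonds change. For the methyl side, C7-H7 is half changed at 41% of that stretch. For the ring side, C9-H9 is half changed at 37% of that stretch.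

Past the top, look at what is left between each carbon and its hydrogen, and at the length of the bond between the two hydrogens. On the product side, at 73% of the stretch of the path in which the bonds change the electronic energy at B3LYP-D3(BJ)/def2-SVP in the gas phase is 69.7 kcal/mol above the minimum at the reactant end of the path, with H7-H9 at 0.79 Å (bond order 0.84), C7-H7 at 1.80 Å (0.12), C9-H9 at 1.93 Å (0.09).

Last, the height of the climb. The path's own level gives a barrier of 85.4 kcal/mol in electronic energy above the minimum at the reactant end of the path at B3LYP-D3(BJ)/def2-SVP in the gas phase. The single-point energy on the same geometries comes out as a barrier of 91.0 kcal/mol in electronic energy above the minimum at the reactant end of the path at ωB97M-V/def2-TZVP//B3LYP-D3(BJ)/def2-SVP in the gas phase.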